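`c1ccc(CC[C@@:2]2([Cl:9])[N:4]=[N:6]2)cc1`

On the carbon atom C2 of the reactant sit a chlorine atom, Cl9, and a chain of two methylene groups that ends in a phenyl ring. The methylene group of that chain stands directly next to C2, and the two methylene groups separate the phenyl ring from C2. C2 carries no hydrogen atom, and its other two neighbours are the nitrogen atoms N4 and N6, which gives C2 four neighbours in all. N4 and N6 carry no substituent of their own: each is bonded to C2 and to the other nitrogen atom, and the drawing joins them by a double bond. The reactant therefore holds a three-membered ring of one carbon atom and two nitrogen atoms. With labels on the reacting atoms, the step is `c1ccc(CC[C@@:2]2([Cl:9])[N:4]=[N:6]2)cc1>>c1ccc(CC[C:2][Cl:9])cc1.[N:4]#[N:6]`. As drawn, from left to right, this step is a loss of dinitrogen from a diazirine to a carbene.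

One molecule goes in and two come out. Two bonds break, C2-N4 and C2-N6, and no new bond between separate atoms forms. N4 and N6 leave as the small molecule `[N:4]#[N:6]`, in which the drawing joins them by a triple bond, and each nitrogen atom then has the other as its only neighbour. The second product, `[Cl:9][C:2]CCc1ccccc1`, keeps every other atom of the reactant. In it, C2 has only two neighbours, Cl9 and the methylene group of the chain, and the three-membered ring is gone. The chain and the phenyl ring appear unchanged on both sides of the arrow, so all the drawn changes lie at C2, N4 and N6. The two breaking bonds share C2, and as drawn N4 and N6 are alike in what they carry. The structures thus pose a plain question about the path that joins the reactant to the two products: how far have C2-N4 and C2-N6 come at the saddle point, and where does this step stand among others of its kind?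

A bond's progress is the share made of its change in Wiberg bond order from end to end of the path; the energies, electronic, in the gas phase, at B3LYP-D3(BJ)/def2-SVP, count from the minimum at the reactant end of the path. The step has a barrier of 35.6 kcal/mol and a reaction energy of +12.1 kcal/mol. The saddle point in numbers: C2-N4 1.77 Å (bond order 0.63) and C2-N6 2.06 Å (bond order 0.51). 41%: so far, on the mean, the two breaking bonds have come at the saddle point; over 54 steps of the class, computed alike, the median is 37%, and the middle eight tenths run from 31% to 42%: this step lies at the upper edge of that span, within a point of its end. Halved at the median of their reaction energies, +2.2 kcal/mol, these steps show a median of 35% at the saddle points of the half with the lower reaction energies and of 41% in the other half: in this class the bonds have come less far at the saddle points of the steps with the lower reaction energies; this step is of the half with the higher reaction energies. Three classes, computed alike and ordered by their median reaction energies, each with that median and, behind it, the median of how far the bonds have come at its saddle points: an oxidation of a sulfide or thiophene at sulfur by a peracid, 78 steps: -41.9 kcal/mol, 26%; a gas-phase addition of the O-H bond of a single water or alcohol molecule across a carbonyl oxide, 45 steps: -31.3 kcal/mol, 27%; this step's class, 54 steps: +2.2 kcal/mol, 37%. Within 6 points of the median of this step's class: there lie eight of ten or more of its steps, and so much a next step of the class has to allow for; less far the lower that next step's reaction energy. At the more reliable ωB97M-V/def2-TZVP the median reaction energy for this step's class would be about -3 kcal/mol in place of +2.2 kcal/mol, so over half of the steps counted for it are downhill, not uphill. At ωB97M-V/def2-TZVP the median reaction energy for the oxidation of a sulfide or thiophene at sulfur by a peracid would be about -52 kcal/mol in place of -41.9 kcal/mol.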